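Begin with what the drawing can vouch for: `C[c:1]1o[c:8](C)[cH:9][cH:5]1.FC[CH:2]=[O:4]>>C[C@:1]12O[C@:8](C)([CH:9]=[CH:5]1)[O:4][C@H:2]2CF`. In the five-membered ring, C1 and C8 each carry a methyl group and each is bonded to the ring oxygen. C5 stands next to C1, C9 stands next to C8, and both of these carry a hydrogen. In the other molecule, C2 carries a hydrogen and a fluoromethyl group and is double-bonded to O4. Which bonds have to change? C1-C2 and C8-O4 are the new bonds. C2-O4 drops to a single bond, C1-C5 and C9-C8 each drop to a single bond, and C5-C9 rises to a double bond. As drawn, from left to right, this step is a hetero-Diels-Alder reaction of a diene with a heterodienophile.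

A sceptic asks next where the structures of the path come from. The saddle point and the minima on both sides were optimised at B3LYP-D3(BJ)/def2-SVP in the gas phase, and every other level named here is a single point on those geometries. At the saddle point the reacting atoms form a ring of six atoms, and the shape is exo. Two questions stay open. How far does a barrier depend on the level named beside it? What happens to the reaction energy from level to level? Energies are given in electronic energy at B3LYP-D3(BJ)/def2-SVP in the gas phase and a barrier is counted from the separated molecules, unless something else is named.

What has to be known first is the size and direction of each shift, before any barrier itself. What does a switch to B3LYP/6-31G(d) do to the barrier? Going from B3LYP-D3(BJ)/def2-SVP to B3LYP/6-31G(d)//B3LYP-D3(BJ)/def2-SVP, in electronic energy in the gas phase, raises the barrier, counted from the separated molecules, by 7.0 kcal/mol. The same question goes to PBE0-D3(BJ)/def2-TZVP. Going from B3LYP-D3(BJ)/def2-SVP to PBE0-D3(BJ)/def2-TZVP//B3LYP-D3(BJ)/def2-SVP, in electronic energy in the gas phase, moves the barrier, counted from the separated molecules, by 0.8 kcal/mol: the two values count as about the same. And what of ωB97M-V/def2-TZVP? Going from B3LYP-D3(BJ)/def2-SVP to ωB97M-V/def2-TZVP//B3LYP-D3(BJ)/def2-SVP, in electronic energy in the gas phase, raises the barrier, counted from the separated molecules, by 2.6 kcal/mol.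

Now the values themselves, in the same order, and each one needs its level named with it. The starting value is a barrier that comes to 16.1 kcal/mol in electronic energy above the separated molecules at B3LYP-D3(BJ)/def2-SVP in the gas phase. Next stands a barrier that comes to 23.1 kcal/mol in electronic energy above the separated molecules at B3LYP/6-31G(d)//B3LYP-D3(BJ)/def2-SVP in the gas phase. Then comes a barrier that comes to 16.9 kcal/mol in electronic energy above the separated molecules at PBE0-D3(BJ)/def2-TZVP//B3LYP-D3(BJ)/def2-SVP in the gas phase. The last of the four is a barrier that comes to 18.7 kcal/mol in electronic energy above the separated molecules at ωB97M-V/def2-TZVP//B3LYP-D3(BJ)/def2-SVP in the gas phase.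

The minima carry a number of their own, and the sceptic wants its sign level by level. The starting value here is a reaction energy that comes to -0.9 kcal/mol in electronic energy between the separate, relaxed molecules of the two sides at B3LYP-D3(BJ)/def2-SVP in the gas phase. Next stands a reaction energy that comes to 5.5 kcal/mol in electronic energy between the separate, relaxed molecules of the two sides at B3LYP/6-31G(d)//B3LYP-D3(BJ)/def2-SVP in the gas phase. Then comes a reaction energy that comes to -3.9 kcal/mol in electronic energy between the separate, relaxed molecules of the two sides at PBE0-D3(BJ)/def2-TZVP//B3LYP-D3(BJ)/def2-SVP in the gas phase. The last of the four is a reaction energy that comes to -4.9 kcal/mol in electronic energy between the separate, relaxed molecules of the two sides at ωB97M-V/def2-TZVP//B3LYP-D3(BJ)/def2-SVP in the gas phase.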